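`c1ccc([S:5][O:2][CH2:9][C:4]#[C:7]c2cccnc2)cc1`

Which bonds change in this step, and what sits at the reacting atoms?

Start with what the drawing shows. A phenyl ring sits on S5, a pyridine ring sits on C7, and C9 is a methylene carbon, as you can read in the reaction: `c1ccc([S:5][O:2][CH2:9][C:4]#[C:7]c2cccnc2)cc1>>c1ccc([S@@:5]([C:7](c2cccnc2)=[C:4]=[CH2:9])=[O:2])cc1`.

As drawn, from left to right, this step is a [2,3]-sigmatropic rearrangement of a propargylic sulfenate to an allenyl sulfoxide.

On the left stands one neutral molecule with an open chain of five atoms: S5, O2, C9, C4, C7. S5 carries the phenyl ring and a single bond to O2. O2 is singly bonded to C9, and C9 is joined to C4, one end of a carbon-carbon triple bond whose other end is C7. The pyridine ring is attached to C7 through a ring carbon separated from the ring nitrogen by one further ring carbon.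

On the right stands one neutral molecule as well, a sulfoxide. S5 bears the phenyl ring, O2 and C7, and the drawing gives S5 a defined configuration. The carbon chain is an allene, with C4 in the middle, C7 at the end that holds the pyridine ring and S5, and C9 as the terminal methylene.

The new bond is C7-S5, and it joins the two ends of the chain. C9-O2 breaks. C4-C9 rises to a double bond. C7-C4 is drawn triple on the left and double on the right. O2-S5 is drawn single on the left and double on the right.

One set of geometries, optimised at B3LYP-D3(BJ)/def2-SVP, serves both levels; reaction energies are differences between the reactant and the product, each at its lowest located minimum; the comparison is of electronic energies in the gas phase.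

From B3LYP-D3(BJ)/def2-SVP to B3LYP-D3(BJ)/def2-TZVP this step's reaction energy goes from 10.6 kcal/mol to -1.5 kcal/mol; that is a shift of -12.1 kcal/mol; so the reaction energy changes sign with the level.

Among the 89 steps counted for this class, the median shift is -11.8 kcal/mol and eight of ten fall between -12.8 kcal/mol and -11.3 kcal/mol; this step is among those counted and lies inside that span.

On a further step of the class, the estimate of the reaction energy at B3LYP-D3(BJ)/def2-TZVP is the value at B3LYP-D3(BJ)/def2-SVP less 11.8 kcal/mol, with a margin of 1.0 kcal/mol, that span's farthest reach from its median; what the margin covers is the shift's spread among the counted steps, not the error of either level.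

Worked on this step, 10.6 kcal/mol less 11.8 kcal/mol makes -1.2 kcal/mol; the calculation at B3LYP-D3(BJ)/def2-TZVP has -1.5 kcal/mol; the difference, 0.3 kcal/mol, is inside the margin.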